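In `CCC[C:3]#[N+:7][S-:5].CS[C:4](C)=[CH2:9]>>CCC[C:3]1=[N:7][S:5][C@@:4](C)(SC)[CH2:9]1` a propyl chain sits on C3, and C3 is joined to N7, which in turn carries S5, the atom drawn with the negative charge. On the other molecule, C4 bears a methyl group and a methylthio group, while C9 is a methylene end with nothing else on it.

Which bonds change? C3-C9 and S5-C4 are new bonds, and they close a five-membered ring through C3, N7, S5, C4 and C9. C9-C4 drops to a single bond, and C3-N7, drawn triple on the left, is drawn double on the right. The step drawn here, read from left to right, is a 1,3-dipolar cycloaddition of a nitrile sulfide to an alkene.

How high is the barrier of this step, and how much energy lies between its two sides? The saddle point and the minima on both sides were optimised at B3LYP-D3(BJ)/def2-SVP, and every other level named below is a single point on those geometries. The level is B3LYP-D3(BJ)/def2-SVP in the gas phase and the energies are given in electronic energy, unless something else is named; a barrier is counted from the separated molecules. The calculation arrives at a barrier in electronic energy above the separated molecules at B3LYP-D3(BJ)/def2-SVP in the gas phase that comes to 2.1 kcal/mol. For the whole step it finds a reaction energy in electronic energy between the separate, relaxed molecules of the two sides at B3LYP-D3(BJ)/def2-SVP in the gas phase that comes to -44.7 kcal/mol.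

What number does B3LYP/def2-SVP put on the same saddle point? Here the result is a barrier in electronic energy above the separated molecules at B3LYP/def2-SVP//B3LYP-D3(BJ)/def2-SVP in the gas phase that comes to 11.2 kcal/mol. The two sides of the step are separated by a reaction energy in electronic energy between the separate, relaxed molecules of the two sides at B3LYP/def2-SVP//B3LYP-D3(BJ)/def2-SVP in the gas phase that comes to -33.4 kcal/mol. How far does this barrier stand from the one at the geometry's own level? Set against B3LYP-D3(BJ)/def2-SVP, B3LYP/def2-SVP//B3LYP-D3(BJ)/def2-SVP raises the barrier, counted from the separated molecules, by 9.1 kcal/mol, both in electronic energy in the gas phase.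

What then of B3LYP/6-31G(d)? For the saddle point the calculation yields a barrier in electronic energy above the separated molecules at B3LYP/6-31G(d)//B3LYP-D3(BJ)/def2-SVP in the gas phase that comes to 11.9 kcal/mol. The step as a whole comes with a reaction energy in electronic energy between the separate, relaxed molecules of the two sides at B3LYP/6-31G(d)//B3LYP-D3(BJ)/def2-SVP in the gas phase that comes to -33.2 kcal/mol. And the shift? Set against B3LYP-D3(BJ)/def2-SVP, B3LYP/6-31G(d)//B3LYP-D3(BJ)/def2-SVP raises the barrier, counted from the separated molecules, by 9.8 kcal/mol, both in electronic energy in the gas phase.

One level remains, and the same three questions go to it. The saddle point has a barrier in electronic energy above the separated molecules at ωB97X-D/def2-TZVP//B3LYP-D3(BJ)/def2-SVP in the gas phase that comes to 10.3 kcal/mol. Across the step stands a reaction energy in electronic energy between the separate, relaxed molecules of the two sides at ωB97X-D/def2-TZVP//B3LYP-D3(BJ)/def2-SVP in the gas phase that comes to -46.3 kcal/mol. What is the shift this time? Set against B3LYP-D3(BJ)/def2-SVP, ωB97X-D/def2-TZVP//B3LYP-D3(BJ)/def2-SVP raises the barrier, counted from the separated molecules, by 8.2 kcal/mol, both in electronic energy in the gas phase.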